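Start with what the forecaster could see, and what it could not. It had the structures, the bonds that change, the level, the medium and the question. It saw no number of the calculation. Here is the step it was given: `CC[CH:8]=[N+:9]=[N-:4].C[C:2](C(=O)C(F)(F)F)=[CH2:3]>>CC[C@@H:8]1[N:9]=[N:4][C@:2](C)(C(=O)C(F)(F)F)[CH2:3]1`. The step drawn here, read from left to right, is a 1,3-dipolar cycloaddition of a diazo compound to an alkene. Partner A is `CC[CH:8]=[N+:9]=[N-:4]`, which bears N4, C8 and N9, and partner B is `[CH2:3]=[C:2](C)C(=O)C(F)(F)F`, which bears C2 and C3.

Now read the labels with me. C8 is the carbon end of the diazo unit and carries the ethyl group. N9 is the middle nitrogen and N4 the terminal one. In partner B, C3 is the methylene end of the double bond, and C2 carries the methyl group and the trifluoroacetyl group. What must happen? C8-C3 forms, N4-C2 forms, C8-N9 drops to a single bond and C3-C2 drops to a single bond. A ring of five atoms closes.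

What can you reason out from that alone? The forecaster reasoned that C8 should be the electron-rich end of partner A, and that its filled orbital should feed the empty orbital of partner B. It argued that the trifluoroacetyl group should pull that empty orbital down, and that the ethyl group should push the filled orbital up. Both effects were thought to lower the barrier. The forecaster expected a strongly one-sided electronic demand. It reasoned that N4-C2 should trail C8-C3 because the nitrogen end should be the less nucleophilic terminus and C2 should be harder to reach. The forecaster expected a moderately exothermic step, and it concluded that the transition state should be early with long forming bonds. N4-C2 was thought to be the longer of the two.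

So how high is the climb? Unless something else is named, barriers are counted from the separated molecules and given in electronic energy, in the gas phase, at ωB97M-V/def2-TZVP//B3LYP-D3(BJ)/def2-SVP. The calculation gives a 4.6 kcal/mol barrier above the separated molecules, in electronic energy at ωB97M-V/def2-TZVP//B3LYP-D3(BJ)/def2-SVP in the gas phase. The blind forecast of 11.0 kcal/mol for the barrier in electronic energy above the separated molecules at ωB97M-V/def2-TZVP//B3LYP-D3(BJ)/def2-SVP in the gas phase turned out 6.4 kcal/mol too high. Over the whole step you then have a -38.3 kcal/mol reaction energy between the separate, relaxed molecules of the two sides, in electronic energy at ωB97M-V/def2-TZVP//B3LYP-D3(BJ)/def2-SVP in the gas phase.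

Now go to the saddle point itself, which has a single imaginary frequency of 354i cm-1. C8-C3 makes up 76% of the stretching of the two forming bonds in the imaginary mode, and N4-C2 makes up 24% of the stretching of the two forming bonds in the imaginary mode. What are the distances there? Take the new carbon-carbon contact, where you find C8-C3 measuring 2.15 Å at the transition state. The forecast of 2.20 Å for C8-C3 turned out 0.05 Å too long, which counts as a hit. The new nitrogen-carbon contact comes with N4-C2 measuring 2.56 Å. The forecast of 2.70 Å for N4-C2 turned out 0.14 Å too long, which counts as a hit. For scale, the finished ring has C8-C3 measuring 1.54 Å at the product end of the path and N4-C2 measuring 1.53 Å.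

Which orbitals face each other across those distances? The gap from the HOMO of partner A to the LUMO of partner B at B3LYP-D3(BJ)/def2-SVP, 3.2 eV, is smaller than the gap from the HOMO of partner B to the LUMO of partner A at B3LYP-D3(BJ)/def2-SVP, 6.6 eV. And where does the charge go? The bond orders are of Wiberg's kind, in the IAO basis and the charges are IAO charges, at B3LYP-D3(BJ)/def2-SVP. Partner A has given up 0.23 e of charge at the transition state, and partner B has taken up 0.23 e of charge at the transition state.

How far have the bonds come? Begin with the new ones, which show a bond order of 0.39 for C8-C3 at the transition state and a bond order of 0.15 for N4-C2. The old bonds of the two partners stand at a bond order of 1.26 for C8-N9, a bond order of 1.49 for C3-C2 and a bond order of 2.35 for N9-N4. Along the path the bonds change in one stage. C8-C3 has made 39% of its change in bond order at the transition state, and N4-C2 has made 16% of its change in bond order. On average the two forming bonds stand at 28% of their change in bond order. The blind forecast that the transition state would be early holds: the saddle point is early.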